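What correction separates the two barriers of the step `O[CH2:4]O.O=[C:9](O)[NH2:2]>>O=[C:9](O)[CH:4](O)O.[NH3:2]`, and what margin belongs on a further step of its class?

The ring of atoms in which the bonds change has four members at the saddle point: C4, H4, N2 and C9, in that order round the ring. The bonds that change in this step: a carbon-carbon bond forms, a hydrogen-nitrogen bond forms, a carbon-hydrogen bond breaks and a carbon-nitrogen bond breaks; the members of its class, steps that start from two molecules, drawn from a public data set and recomputed here, share this pattern. The class takes in which changing bonds share an atom and leaves out all else in a structure; in size the members go up to 10 non-hydrogen atoms.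

One reactant, `O[CH2:4]O`, is methanediol: C4 bears two hydroxyl groups and two hydrogens, and H4 is one of those hydrogens. The other, `O=[C:9](O)[NH2:2]`, is carbamic acid: C9 bears a doubly bonded oxygen, a hydroxyl group and the amino nitrogen N2, which carries two hydrogens of its own. Neither molecule has a formal charge or a ring as drawn. C4-H4 breaks and H4-N2 forms, and H4 becomes the third hydrogen on N2, which gives ammonia, `[NH3:2]`. C9-N2 breaks and C4-C9 forms, which gives the acid `O=[C:9](O)[CH:4](O)O`, with a chain of two carbons: C9 now bears the doubly bonded oxygen, the hydroxyl group and C4, and C4 bears two hydroxyl groups and one hydrogen besides C9.

Both barriers count from the separated molecules, at B3LYP-D3(BJ)/def2-SVP, with geometries and harmonic frequencies of that level, as ideal gases at 298.15 K and 1 atm each; in this class two molecules meet at the saddle point. From electronic to Gibbs free energy a barrier adds three changes: zero-point energy, thermal enthalpy, and entropy times minus the temperature. +8.8 kcal/mol: that is the correction of this step, whose barrier is 77.7 kcal/mol in electronic energy and 86.5 kcal/mol in free energy. The entropy term alone comes to +11.9 kcal/mol: at the saddle point two molecules move as one unit, and free motion has turned into vibration. Counted over 130 of the class's steps, the correction has a median of +9.7 kcal/mol; the middle four fifths reach from +8.3 kcal/mol to +11.2 kcal/mol; the step told here lies inside that range. An estimate for a further step of the class: its electronic barrier and 9.7 kcal/mol on top, give or take 1.5 kcal/mol; at least four counted steps in five bear that out. For this step the sum is 87.4 kcal/mol, the computed barrier 86.5 kcal/mol: a gap of 0.9 kcal/mol, inside the margin. B3LYP-D3(BJ)/def2-SVP puts this step's electronic barrier too low: on the same geometries ωB97M-V/def2-TZVP gives 84.7 kcal/mol.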